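We start at the reactant end of the path, before any bond has started to change, with the reaction as drawn: `COc1cccc([C:8]2=[C:9](Cl)[C@@H:1]3CC[C@H:3]2[C:2]3=[O:4])c1>>COc1cccc([C:8]2=[CH:3]CC[CH:1]=[C:9]2Cl)c1.[C-:2]#[O+:4]`. As drawn, from left to right, this step is a cheletropic loss of carbon monoxide from a cyclic ketone to a diene.

The starting material, `COc1cccc([C:8]2=[C:9](Cl)[C@@H:1]3CC[C@H:3]2[C:2]3=[O:4])c1`, is a bridged bicyclic ketone, and the labels are best read by walking around its skeleton. C1 and C3 are the two bridgehead carbons, and each carries one hydrogen. Three bridges join them. The carbonyl carbon C2 forms a one-atom bridge, with O4 double-bonded to it. Two unlabelled methylene carbons form a second bridge. C8 and C9, joined by a double bond, form a third, with C9 bonded to C1 and C8 bonded to C3. Leave out the carbonyl bridge and what remains is a six-membered ring of C1, C9, C8, C3 and the two methylene carbons. C2 with either of the other bridges closes a five-membered ring.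

The groups of interest stand on the alkene carbons, right next to the bridgeheads. C9 bears a chlorine atom. C8 bears an aryl group, a benzene ring with a methoxy group meta to the point of attachment. C1 therefore has the chlorine-bearing carbon as its neighbour, and C3 has the aryl-bearing carbon as its neighbour, while C2 sits between the two bridgeheads.

Now the bonds. C1-C2 breaks and C3-C2 breaks, so the carbonyl carbon parts from both bridgeheads and goes off with O4 as carbon monoxide, `[C-:2]#[O+:4]`. C2-O4 is drawn double in the ketone and triple in that small molecule. In the six-membered ring, C1-C9 rises to a double bond, C8-C3 rises to a double bond, and C9-C8 drops to a single bond. The organic product is the diene `COc1cccc([C:8]2=[CH:3]CC[CH:1]=[C:9]2Cl)c1`. Its ring keeps all six carbons, and the two methylene carbons stay as they were. C9 and C8 are now the inner carbons of the diene, still holding the chlorine atom and the aryl group, and C1 and C3 are its outer ends, each with one hydrogen.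

How far have C1-C2 and C3-C2 come at the saddle point, and where does that place this step among its like?

Counted from the minimum at the reactant end of the path, the energies are electronic, at B3LYP-D3(BJ)/def2-SVP in the gas phase; how far a bond has come is measured by the share made of its change in Wiberg bond order from end to end of the path. The barrier comes to 35.8 kcal/mol, the reaction energy to +10.3 kcal/mol. At the saddle point C1-C2 measures 2.17 Å (bond order 0.36) and C3-C2 measures 2.04 Å (bond order 0.43). There the two breaking bonds have come 57% of their way on the mean; in its class, 333 steps computed alike, the median is 58% and eight of ten lie between 56% and 60%: this step lies at the lower edge of that span, within a point of its end. Of these steps the half with a reaction energy of +28.4 kcal/mol or under has its saddle points at a median of 57%, the other half at 58%: within a point of each other: in this class the two halves do not part; this step is of the less uphill half. The 87 classes computed alike, cut in three by their median reaction energies: in the most downhill third (-107.9 kcal/mol to -31.5 kcal/mol) the classes' saddle points lie at a median of 27%, in the middle third at 39%, in the third at the uphill end (-9.5 kcal/mol to +39.7 kcal/mol) at 51%; this step's class, at +28.4 kcal/mol, is of the last third; for related steps textbooks know this direction, the more downhill the earlier the saddle point, as the Hammond postulate. In this step's class the bonds have come within 2 points of the class's median in eight of ten or more of the steps: so much to allow for on a next step of the class.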